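What does it cost to close this ring, and how far apart do the two reacting carbons stand at the transition state? Let us put the step on the board: `[CH:8](=[CH2:5])COc1[c:7]c2c3c(c4c(oc3=O)cc(C)c(c4)C)oc2c(F)c1O>>c12oc3c(c1[c:7]1c(OC[C@@H:8]1[CH2:5])c(c2F)O)c(=O)oc1cc(C)c(cc13)C`. The change drawn is a closure of a five-membered ring by an aryl radical on an allyl group.

We begin with what the drawing gives us. On the left, C7 is a ring carbon that carries the radical and has no substituent. One of its neighbours is a ring-fusion carbon. The other bears the ether oxygen, and from that oxygen a methylene group leads to C8, which is double-bonded to the terminal C5. Moving on round the same ring, we meet the hydroxyl group and then the fluorine.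

Now the bonds. C8-C7 forms, and C5-C8 becomes a single bond. Nothing breaks as drawn. On the right, the oxygen and its methylene group belong to a new ring, and C5 is a methylene radical hanging from C8.

How close are C7 and C8 at the saddle, and how much has C5-C8 stretched there? The computation shows C8-C7 of length 2.37 Å at the saddle, beside C5-C8 measuring 1.34 Å at the transition state. For comparison, the reactant has C5-C8 of length 1.32 Å at the path's start. The product has C8-C7 of length 1.52 Å at the product end and C5-C8 at 1.49 Å at the product end of the path.

We turn to the energies: values are gas-phase electronic energy, counted from the minimum on the reactant side. Both geometries and energies are those of OrbMol v2, which is a neural network potential. How high is the climb to this transition state? The computed step has a 1.9 kcal/mol barrier. And where does the step finish? It comes with a -35.4 kcal/mol reaction energy, from start to end of the path. The path was followed from one starting conformer. The potential imitates ωB97M-V/def2-TZVPD.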